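Look at this step with me: `c1c(OC(c2cc3cc(CCl)ccc3oc2=O)=O)[c:1]([Cl:7])ncc1.[O-:5][c:2]1ccccc1>>c1c(OC(c2cc3cc(ccc3oc2=O)CCl)=O)[c:1]([O:5][c:2]2ccccc2)ncc1.[Cl-:7]`. The drawing shows an attack by an anionic nucleophile on a halogen-bearing aromatic carbon.

What comes to mind when you see only these structures? The forecaster thought of the ring nitrogen beside C1, which could take up the negative charge building in the ring as O5 adds. It reasoned that the acyloxy oxygen on the neighbouring ring carbon would add a further inductive pull. The coumarin carbonyl system was thought to pull only remotely, since the ester oxygen should interrupt the conjugation.

What should the transition state look like? The forecaster reasoned that an adduct with one ring nitrogen and no nitro-type group would be poorly stabilised. It judged that chloride would be a good leaving group. The forecaster pictured a single transition state with the new carbon-oxygen bond largely formed and C1-Cl7 stretched but unbroken. It argued that C1-O5 should stay above a normal aryl ether bond and that C1-Cl7 should stand beyond its normal length.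

And the height? The forecaster reasoned that phenoxide would be a modest nucleophile because its charge should be delocalised. The forecaster expected the anion to bind strongly to the electron-poor substrate and to give up part of that binding on moving to C1. It thought the pyridine ring would lose its special stabilisation at the same time. The forecaster concluded that the barrier should lie above that of a strongly activated arene and below that of an unactivated one.

Now open the calculation. The energies and structures were produced by a neural network potential, OrbMol v2. Gas-phase electronic energy is meant, counted from the partners' complex, save where noted.

In the drawing, C1-O5 forms and C1-Cl7 breaks. How far apart are C1 and O5 at the saddle point? The optimised structure shows a C1-O5 length of 1.77 Å in the transition structure. The guess of 1.85 Å for C1-O5 was 0.08 Å too long. In the product you find a C1-O5 distance of 1.35 Å at the path's end.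

Now the bond to chlorine. The reactant side shows a C1-Cl7 separation of 1.74 Å at the path's reactant end. The saddle point has a C1-Cl7 separation of 1.85 Å at the saddle point, and the forecast of 2.15 Å for C1-Cl7 turned out 0.30 Å too long.

Wiberg bond orders and charges stem from GFN2-xTB. What do the bond orders say of that same picture? You see C1-O5 with a bond order of 0.52 at the saddle point, C1-Cl7 with a bond order of 0.83 and C2-O5 with a bond order of 1.19.

What about the energy of the whole step? The step comes out with a reaction energy of -18.9 kcal/mol, from the first minimum to the last, with the products still together as one complex. And the height of the saddle point? You are looking at a 27.0 kcal/mol barrier, and the blind forecast of 18.0 kcal/mol for the barrier was 9.0 kcal/mol too low. The barrier belongs to a single starting conformer. The potential mimics ωB97M-V/def2-TZVPD. A fit to DFT on steps of this kind lowered the energy of the saddle point by three tenths of a kcal/mol.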